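Look at the two reactants with me, `[H]/N=[CH:3]\C` and `C[NH:8]N`, and at the products, `[H]/N=[C:3](\C)[N:8](C)N` and `[H][H]`. On seeing these structures the forecaster thought that a cramped ring of reacting atoms would make the exchange electronically unfavourable. What has to change? Read it off the drawings. C3-H3 breaks and N8-H8 breaks. N8-C3 forms and H8-H3 forms. The reacting atoms C3, H3, H8 and N8 make up a ring of four atoms at the transition state.

How did the reasoning go on? The forecaster reasoned that two strong bonds would have to stretch at once with scant compensation from the new ones. It reasoned that some relief should come from H3 leaving with hydride character and H8 with proton character. Even with that relief the forecaster expected a very high barrier.

And the geometry? The forecaster pictured N8 attacking C3 through the pi system, so that C3 would become roughly tetrahedral. The bond between N8 and C3 should therefore be largely made at the saddle point, in the forecaster's view. The forecaster thought that H8 would be partly handed over toward H3, so that N8-H8 should be clearly stretched beyond its normal length. With the heavy-atom bond almost made and the two hydrogens close, the forecaster judged that the transition state would look like the products and would be late.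

The RGD1 data set reports no path followed from this saddle point at a DFT level; it assigned the saddle point to this reaction with a trained classifier. The saddle point and the energies are the set's: electronic energies at B3LYP-D3/TZVP in the gas phase, each side as the set optimised it, each molecule on its own. Ours, at B3LYP-D3(BJ)/def2-SVP on the set's geometries, are the bond orders (Wiberg, IAO basis) and the IAO charges.

You want the heavy-atom bond to begin with. The optimised saddle point has N8-C3 measuring 1.53 Å at the transition state. On this distance, the forecast of 1.55 Å for N8-C3 is 0.02 Å longer than the calculated value and counts as a hit. Its Wiberg value goes with it: you find N8-C3 with a bond order of 0.84.

What about the bond from the hydrazine nitrogen to its hydrogen? In the same structure you see N8-H8 measuring 1.09 Å. The forecast of 1.35 Å for N8-H8 is 0.26 Å longer than the calculated value. The bond order says how much of it is there, namely N8-H8 with a bond order of 0.65.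

The other two sides of the ring complete the geometry. The structure shows C3-H3 measuring 1.92 Å and H8-H3 measuring 1.41 Å. For the two breaking bonds side by side, the bond order of N8-H8 at the transition state, 0.65, is larger than that of C3-H3, 0.25.

How far has each bond come? Take the pair at carbon: N8-C3 stands at 74% of its change in bond order at the transition state, and C3-H3 stands at 73% of its change in bond order. Now the pair at H8: N8-H8 stands at 29% of its change in bond order, and H8-H3 stands at 20% of its change in bond order. Setting the carbon pair against each other, at the transition state, N8-C3 and C3-H3 are about equally far along. Between the two forming bonds, at the transition state, H8-H3 is less advanced than N8-C3. You can also put one figure on the unevenness, a synchronicity of 0.67 at the transition state. Over the whole ring, the four forming and breaking bonds have made 49% of their change in bond order on average at the transition state. As for where the saddle point stands between the two sides, the blind forecast that the transition state would be late does not hold: this is a central transition state.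

How do the two sides compare in energy? The data set's energies give a 1.2 kcal/mol reaction energy. For the way back you have a reverse barrier of 66.0 kcal/mol above the separate products. And how high is the climb in the forward direction? The computed answer is a barrier above the separate reactants that comes to 67.1 kcal/mol. Here the blind forecast of 85.0 kcal/mol for the barrier lies 17.9 kcal/mol over the calculated value.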